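Boron and nitrogen stand bonded to each other in the reactant of `F[B-:8](F)([CH2:1][CH:5]=[CH2:4])[N+:3](C1CCCC1)=[CH2:2]>>F[B:8](F)[N:3](C1CCCC1)[CH2:2][CH2:4][CH:5]=[CH2:1]`.

As drawn, from left to right, this step is a transfer of the allyl group from boron to the imine carbon within the adduct of an allylborane with an imine, over a ring of six, giving an aminoborane.

Which groups sit on the reacting atoms? B8 carries a negative formal charge, two fluorine atoms, N3 and the allyl group, bound through its methylene end C1; the rest of that group is C5 and the terminal methylene C4, joined by a double bond. N3 carries a positive formal charge, a cyclopentyl ring and a double bond to C2, a methylene carbon with two hydrogens.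

Which bonds change? C4-C2 forms, attaching the allyl group to the imine carbon through the end that did not bear boron. C1-B8 breaks. C5-C1 rises to a double bond, C4-C5 drops to a single bond, and N3-C2 drops to a single bond.

What is new in the product? The product `[CH2:1]=[CH:5][CH2:4][CH2:2][N:3]([B:8](F)F)C1CCCC1` carries no formal charge. B8 now bears two fluorine atoms and N3, and N3 bears a butenyl chain that ends in the methylene C1.

Counted from the reactant at its lowest located minimum: electronic energies, gas phase, geometries from B3LYP-D3(BJ)/def2-SVP throughout. The barrier of this step: 6.8 kcal/mol at B3LYP-D3(BJ)/def2-SVP; 10.0 kcal/mol at ωB97M-V/def2-TZVP; the move, +3.2 kcal/mol. In its class the 192 steps computed alike have a median move of +3.8 kcal/mol; the middle eight tenths reach from +2.8 kcal/mol to +4.7 kcal/mol: this step lies inside that span. A next step of this class computed alike: its barrier at B3LYP-D3(BJ)/def2-SVP plus the class's median, give or take 1.0 kcal/mol, is what to expect at ωB97M-V/def2-TZVP: it held in eight of ten or more of these steps. With nothing added this step's barriers at B3LYP-D3(BJ)/def2-SVP and at ωB97M-V/def2-TZVP lie 3.2 kcal/mol apart; the sum with the median is 10.6 kcal/mol, 0.6 kcal/mol the distance left: within the allowance. The 192 steps counted include this step.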